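How high is the barrier for this molecule? I turn to the drawing before anything else.

`Cc1cc[cH:8][c:10](-[n:4]2[c:6](-[c:11]3cccc[c:5]3C)[n:1][nH][c:7]2=[S:2])[c:9]1[CH3:12]`

The moving part is the bond N4-C10. On the N4 side I see a triazole ring with N4 inside it. On the C10 side I see a benzene ring. What happens here is the passage of two joined aromatic rings through one plane. I walk around both rings atom by atom. Next to the axis, C9 bears a methyl group, C8 bears a hydrogen, C6 bears an aryl ring and C7 bears a sulfur substituent. A further methyl sits on the ring carbon beside C9. The ring on C6 begins at C11 and has its own methyl on C5. N1 and a nitrogen carrying a hydrogen complete the triazole. Now I picture the path. In the flat form C6 lines up with C8, and C7 with C9. A second flat form, C6 beside C9, was left out. I keep to the route just named. Geometries and energies were computed with OrbMol v2, a neural network potential. Before I read any result, I recall the forecast made from the drawing alone.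

The forecaster began with both rings sitting almost square to each other, which kept the C9 methyl clear of the sulfur and of the aryl group on C6, with the unequal sites beside the bond perhaps leaving the angle a little short of square. Twisting cost little conjugation across the bond, the forecaster reasoned, and almost nothing favoured flattening. For the passage itself, the forecaster judged sulfur S2 against the C9 methyl the worst contact of the path, made stiffer by the neighbouring methyl that buttressed it. C6 and its aryl ring had to pass H8 at the same time, a smaller but real clash that the tolyl ring could ease by staying perpendicular to the triazole. The triazole ring splayed its substituents outward, and the bonds at N4 and C10 could bend, which softened these contacts. Even so, the forecaster concluded that sulfur against methyl cost a great deal and put the barrier high, enough to keep the atropisomers from interconverting.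

Now I open the calculation. The potential learned to reproduce ωB97M-V/def2-TZVPD energies and forces. I follow the geometry along the path first. The twist about N4-C10 moves from about 65° through 9° at the top to about 70°. For the twist at the start the guess was 84°, about 19° too wide. The torsion angle C6-N4-C10-C9 measures 175° at the top. N4-C10 reads 1.46 Å at the top, against 1.43 Å at the outset and 1.43 Å at the finish. Then I fix the labels for the contacts. H8 sits on C8, and H12 sits on the methyl of C9. C11 is attached to C6, and S2 to C7. Where C6 passes C8, the nearest approach is C11···H8 at 2.15 Å. Where C7 passes C9, the nearest approach is S2···H12 at 2.51 Å. I glance at the other ring. C11-C6 turns as well on the way. Now the energy, the question I began with. Numbers mean electronic energy, gas phase, with barriers from the starting minimum. The answer is a climb of 32.7 kcal/mol to the saddle point. Only one starting conformer was followed. I compare the ends next. End minus start is 0.0 kcal/mol, too little to call one the lower. Then I set the forecast beside the barrier. The guess for the barrier, 28.0 kcal/mol, lay 4.7 kcal/mol too low.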